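A: Take the bonds of `Fc1cccc([C:7]2=[CH:6][C@@H:3]3O[C@H:1]2[CH:2]=[CH:9]3)c1>>Fc1cccc(-[c:7]2[cH:6][cH:3]o[cH:1]2)c1.[CH:9]#[CH:2]`: none has to be made, and two have to break, C3-C9 and C1-C2.

B: Where do those two sit in the reactant?

A: C1 and C3 are the two bridgehead carbons, each bonded to the bridging oxygen. C2 and C9 are the carbons of the unsubstituted double bond, with C2 on C1 and C9 on C3.

B: And the other side of the ring system?

A: C6 and C7 carry the other double bond, with C6 on C3 and C7 on C1. C7 bears the meta-fluorophenyl group, and C6 bears a hydrogen.

B: So the six-membered carbon ring C1, C2, C9, C3, C6, C7 is cut in two places?

A: Yes. Cutting C3-C9 and C1-C2 frees C2 and C9 as a two-carbon fragment, `C#C`.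

B: What is left behind?

A: A five-membered ring of C1, C7, C6, C3 and the oxygen, which is the furan `Fc1cccc(-[c:7]2[cH:6][cH:3]o[cH:1]2)c1`, with the aryl group on C7.

B: The drawn bonds of that ring have to be rearranged. How?

A: C3-C6 rises to a double bond and C7-C1 rises to a double bond, and C6-C7 drops to a single bond.

B: And the departing fragment?

A: C2-C9 rises to a triple bond.

B: Does the fluorinated ring take part in any of this?

A: None of its bonds stands among those that change, and its link to C7 is drawn single on both sides.

B: How high is the pass from the bicycle to the furan?

A: No structure was relaxed in a solvent: each number there rests on single points at the gas-phase geometries and is set against the gas phase; energies are electronic, at B3LYP-D3(BJ)/def2-SVP, the barrier counted from the minimum at the reactant end of the path; 0.5 kcal/mol or less counts as about the same.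

A: For this step the calculation gives a barrier of 36.9 kcal/mol in the gas phase.

B: For acetonitrile, the conductor-like model raises the barrier by 0.1 kcal/mol; SMD raises it by 1.2 kcal/mol: the first counts as about the same as in the gas phase.

A: For toluene, the conductor-like model leaves the barrier unchanged to the tenth of a kcal/mol; SMD raises it by 1.6 kcal/mol: the first counts as about the same as in the gas phase.

B: In the conductor-like model the barrier comes out about the same in acetonitrile and in toluene: 0.1 kcal/mol apart.

A: The charges are IAO charges.

B: The labelled atoms are the bridgehead carbons C1 and C3 and the alkene carbons C2, C9, C6 and C7 as drawn; at them C3-C9 and C1-C2 break, C3-C6 and C7-C1 rise to double bonds, C2-C9 rises to a triple bond and C6-C7 drops to a single bond.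

A: Signs aside, the labelled atoms bear about as much charge at the transition state as at the reactant end of the path.

B: Take 100 steps computed alike whose labelled atoms bear about as much charge, signs aside, at the transition state: acetonitrile in the conductor-like model lowers the barrier in 48 of them, leaves it about the same in 35 and raises it in 17; this step is among the 35 with about the same barrier; in SMD acetonitrile raises this step's barrier.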